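Two bonds have to be made and one broken in `Cc1ccc(C[C:4]#[CH:8])cc1.C[B:3](Cl)[Cl:5]>>Cc1ccc(C/[C:4](=[CH:8]/[Cl:5])[B:3](C)Cl)cc1`: C4-B3 and C8-Cl5 form, and B3-Cl5 breaks. As drawn, from left to right, this step is a haloboration of an alkyne, boron and the halogen adding to one side over four centres. C4 is the internal alkyne carbon; it carries a methylene group that joins it to a six-membered benzene ring, and the position opposite on that ring bears a methyl group. C8 is the terminal alkyne carbon and carries one hydrogen, in the reactant and in the product alike. B3 holds three substituents in the reactant: a methyl group and two chlorines, one of them Cl5. In the drawn product B3 stands on C4 and keeps its methyl group and the other chlorine, Cl5 stands on C8, and C4 and C8 are joined by a double bond. The drawing settles which atoms end up bonded to which. It leaves open where on the path the transition state lies, how high it stands and in what sequence the three bonds change.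

Now for the path: unless something else is named, barriers are counted from the complex of the two partners and given in electronic energy, in the gas phase, at B3LYP-D3(BJ)/def2-SVP. Throughout, bond orders are Wiberg bond orders in the IAO basis. To see where the atoms stand on the way, look at B3, C4, C8 and Cl5: 25% of the way along the stretch of the path in which the bonds change, the electronic energy at B3LYP-D3(BJ)/def2-SVP in the gas phase lies 19.5 kcal/mol above the complex of the two partners; C4-B3 measures 1.95 Å (bond order 0.38), C8-Cl5 measures 2.61 Å (0.05), B3-Cl5 measures 1.88 Å (0.92).

Where does the transition state lie? The transition state comes at 39% of the stretch of the path in which the bonds change. The calculation assigns that saddle point a 22.5 kcal/mol barrier at B3LYP-D3(BJ)/def2-SVP in the gas phase, in electronic energy, above the complex of the two partners. Beside it stands a 24.5 kcal/mol barrier at ωB97M-V/def2-TZVP//B3LYP-D3(BJ)/def2-SVP in the gas phase, in electronic energy, above the complex of the two partners. Which of the two new bonds has come further at the transition state? At the transition state, C8-Cl5 is less advanced than C4-B3. Is that an early, central or late transition state? Early or late is judged here by the bond orders: on average the three forming and breaking bonds have come 41% of their way at the transition state (early under 40%, late over 60%), which makes it central; the place on the way, in per cent of the stretch, is a second measure.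

Do the bonds change together or one after the other? Along the path C4-B3 changes before C8-Cl5. As for the two bonds at Cl5, along the path C8-Cl5 and B3-Cl5 change together. The path runs in one stage.

Attention then goes to Cl5 and its two partners, C8 and B3: 75% of the way along the stretch of the path in which the bonds change, the electronic energy at B3LYP-D3(BJ)/def2-SVP in the gas phase lies 3.0 kcal/mol above the complex of the two partners; C4-B3 measures 1.57 Å (bond order 0.91), C8-Cl5 measures 1.85 Å (0.93), B3-Cl5 measures 2.38 Å (0.27). The path goes on beyond the point at 75% of that stretch: the energy there is still 13.6 kcal/mol above the minimum at the product end of the path. The calculation gives a -10.6 kcal/mol reaction energy at B3LYP-D3(BJ)/def2-SVP in the gas phase, in electronic energy, between the minima at the two ends of the path.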